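Which carbons pair up when the diene `C[C:5]([CH:4]=[CH2:9])=[CH2:1]` meets the dienophile `O=[N+]([O-])/[CH:3]=[CH:7]/C(F)(F)F`, and how high is each barrier?

Good question; let us begin with the drawing. On the diene, a methyl group sits on C5. Next to C5 stands the methylene end C1, and C4 joins C5 to the other methylene end, C9. On the dienophile, a nitro group sits on C3 and a trifluoromethyl group sits on C7, and those two carbons share the double bond. Each methylene end must bond to one carbon of that double bond, so a six-membered ring closes.

Two pairings are possible. The para pairing is drawn as `C[C:5]([CH:4]=[CH2:9])=[CH2:1].O=[N+]([O-])/[CH:3]=[CH:7]/C(F)(F)F>>C[C:5]1=[CH:4][CH2:9][C@H:3]([N+](=O)[O-])[C@@H:7](C(F)(F)F)[CH2:1]1`: C9-C3 forms and C1-C7 forms. The meta pairing is drawn as `C[C:5]([CH:4]=[CH2:9])=[CH2:1].O=[N+]([O-])/[CH:3]=[CH:7]/C(F)(F)F>>C[C:5]1=[CH:4][CH2:9][C@@H:7](C(F)(F)F)[C@H:3]([N+](=O)[O-])[CH2:1]1`: C9-C7 forms and C1-C3 forms. Whichever pairing runs, C4-C5 rises to a double bond and C5-C1, C4-C9 and C3-C7 each drop to a single bond. Each pairing also comes in two shapes, endo and exo, with the nitro group as the reference group. Four paths therefore start from the same two molecules: endo para, exo para, endo meta and exo meta.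

What would one expect from the structures alone? The forecaster reasoned that the nitro group would polarise the double bond and concentrate the empty orbital on C7. It reasoned that the methyl group on C5 would enlarge the coefficient at C1. The forecaster expected that C1 with C7 would be the matched pairing and that the meta paths would sit higher. It thought that a nitro group in the endo position would gain stabilising overlap and that the exo arrangement would lose it. The forecaster expected that this endo benefit would be smaller than the gap between the pairings. The forecaster expected that the barriers would rise from endo para through exo para and endo meta to exo meta.

Energies are given in electronic energy at ωB97M-V/def2-TZVP//B3LYP-D3(BJ)/def2-SVP in the gas phase and a barrier is counted from the separated molecules, unless something else is named. On the sequence of the four paths, the blind forecast that the barriers would rise in the order the endo para path, the exo para path, the endo meta path and the exo meta path stays open: the calculation does not settle it: in rising order of the barrier in electronic energy above the separated molecules at ωB97M-V/def2-TZVP//B3LYP-D3(BJ)/def2-SVP in the gas phase: the endo meta path, 11.1 kcal/mol, and the endo para path, 11.1 kcal/mol, and the exo para path, 11.3 kcal/mol, and the exo meta path, 11.9 kcal/mol, about the same.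

Now look at how far the new bonds have come at each transition state. Bond orders are Wiberg bond orders in the IAO basis, at B3LYP-D3(BJ)/def2-SVP. The transition state is early in all four paths.

Take the endo para path: C9-C3 has covered 23% of the way to its product bond order at the transition state of the endo para path, and C1-C7 has covered 37% of the way to its product bond order. On average the two forming bonds stand at 30% of their change in bond order, and the same structure has a synchronicity of 0.77 at the transition state of the endo para path.

The exo para path pairs the same carbons. There, C9-C3 has covered 23% of the way to its product bond order at the transition state of the exo para path, and C1-C7 has covered 40% of the way to its product bond order. At the transition state of the exo para path, C1-C7 is further along than C9-C3. On average the two forming bonds stand at 31% of their change in bond order at the transition state of the exo para path, and this structure carries a synchronicity of 0.74 at the transition state of the exo para path.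

The endo meta path brings the other pairing: C9-C7 has covered 35% of the way to its product bond order at the transition state of the endo meta path, and C1-C3 has covered 25% of the way to its product bond order. On average the two forming bonds stand at 30% of their change in bond order, and its structure has a synchronicity of 0.83 at the transition state of the endo meta path.

The exo meta path completes the set: C9-C7 has covered 37% of the way to its product bond order at the transition state of the exo meta path, and C1-C3 has covered 26% of the way to its product bond order. On average the two forming bonds stand at 32% of their change in bond order, and here the structure has a synchronicity of 0.81 at the transition state of the exo meta path.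

Now set the barriers next to each other. Beginning with the two endo paths, the barrier in electronic energy above the separated molecules at ωB97M-V/def2-TZVP//B3LYP-D3(BJ)/def2-SVP in the gas phase of the endo para path and that of the endo meta path lie 0.0 kcal/mol apart, which counts as about the same. The endo para path and the endo meta path lie too close to name a winner. The exo para path stands beside the endo para path: the barrier in electronic energy above the separated molecules at ωB97M-V/def2-TZVP//B3LYP-D3(BJ)/def2-SVP in the gas phase of the endo para path and that of the exo para path lie 0.2 kcal/mol apart, which counts as about the same. The exo meta path enters the same comparison: the barrier in electronic energy above the separated molecules at ωB97M-V/def2-TZVP//B3LYP-D3(BJ)/def2-SVP in the gas phase of the exo meta path and that of the endo para path lie 0.8 kcal/mol apart, which counts as about the same. Across all four paths the calculation finds a range of 0.8 kcal/mol between the lowest and the highest value of the barrier in electronic energy above the separated molecules at ωB97M-V/def2-TZVP//B3LYP-D3(BJ)/def2-SVP in the gas phase in the series.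

What remains is the energy of the products: in rising order of the reaction energy in electronic energy between the separate, relaxed molecules of the two sides at ωB97M-V/def2-TZVP//B3LYP-D3(BJ)/def2-SVP in the gas phase: the endo meta path, -55.7 kcal/mol, and the endo para path, -55.7 kcal/mol, and the exo meta path, -55.6 kcal/mol, and the exo para path, -55.6 kcal/mol, about the same.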